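`C[Se:5]C.CC(C)[C:9](=[O:7])[O:6][OH:1]`

Two methyl groups sit on Se5, and nothing else is attached to it; on the other molecule an isopropyl group sits on C9, and C9 also carries O7 and the chain running O6, O1, H1: `C[Se:5]C.CC(C)[C:9](=[O:7])[O:6][OH:1]>>C[Se:5](C)=[O:1].CC(C)[C:9]([OH:7])=[O:6]`. The step drawn here, read from left to right, is an oxidation of a selenide to the selenoxide by a peracid. Partner A is `C[Se:5]C`, which bears Se5, and partner B is `CC(C)[C:9](=[O:7])[O:6][OH:1]`, which bears O1, H1, O6, O7 and C9.

Reading across the arrow, I start by listing the changes. Se5-O1 forms and H1-O7 forms, while O1-H1 breaks and O1-O6 breaks. C9-O7 drops to a single bond and O6-C9 rises to a double bond, so the hydrogen ends up on the oxygen drawn as the carbonyl oxygen on the left. That leaves me with some practical questions. Does O1 get to selenium while it still holds its hydrogen? Does the hydrogen move in the same stretch of the path as the oxygen, or on its own afterward? Which partner supplies the electrons, and what does the whole thing cost?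

The saddle point has lengths of 2.28 Å for Se5-O1 and 1.72 Å for H1-O7 and 1.00 Å for O1-H1 and 1.80 Å for O1-O6 at the transition state. For comparison, the peracid has an O1-H1 distance of 0.99 Å at the reactant end of the path and an O1-O6 distance of 1.43 Å.

Bond orders are Wiberg bond orders in the IAO basis and charges are IAO charges, at B3LYP-D3(BJ)/def2-SVP. How far has each bond come? Around the oxygen being handed over, Se5-O1 has made 35% of its change in bond order at the transition state, and O1-O6 has made 44% of its change in bond order. For the two bonds at H1, O1-H1 has made 3% of its change in bond order, and H1-O7 has made 13% of its change in bond order. On average the four forming and breaking bonds stand at 24% of their change in bond order, and the saddle point is early. As for the sequence, along the path Se5-O1 changes before O1-H1, and along the path H1-O7 and O1-H1 change together. The path runs in one stage.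

Now the electrons: which partner gives them up? Partner A has given up 0.41 e of charge at the transition state, and partner B has taken up 0.41 e of charge at the transition state. On selenium itself the calculation has Se5 with a charge of 0.17 e at the reactant end of the path and Se5 with a charge of 0.47 e at the transition state.

Then the price. Unless something else is named, an energy here is a free energy (harmonic, 1 atm) at ωB97M-V/def2-TZVP on geometries from B3LYP-D3(BJ)/def2-SVP in the gas phase and a barrier is counted from the separated molecules. For this step the calculation gives a 23.0 kcal/mol barrier in free energy (harmonic, 1 atm) above the separated molecules at ωB97M-V/def2-TZVP//B3LYP-D3(BJ)/def2-SVP in the gas phase.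

What does it cost, in electronic energy, to bend each partner into shape? The electronic distortion energy of partner A at B3LYP-D3(BJ)/def2-SVP in the gas phase, 0.5 kcal/mol, is smaller than that of partner B, 21.6 kcal/mol. Once bent, the partners meet with an electronic interaction energy of -20.0 kcal/mol between the two distorted partners at the transition state at B3LYP-D3(BJ)/def2-SVP in the gas phase.

And where does the step end? It closes with a reaction energy of -30.0 kcal/mol in free energy (harmonic, 1 atm) between the separate, relaxed molecules of the two sides at ωB97M-V/def2-TZVP//B3LYP-D3(BJ)/def2-SVP in the gas phase.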